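How do I think through this step between the substrate and the methyl radical?

Begin with the drawing: `OC[C@H]1O[C@@H](n2[cH:5][c:6](c([nH]c2=O)=O)C)[C@H]([C@@H]1CF)O.[CH3:7]>>C1([C:6]([C@H:5](N(C(=O)N1)[C@H]1[C@@H](O)[C@H](CF)[C@@H](CO)O1)[CH3:7])C)=O`. Look at the two labelled ring carbons. C6 bears a methyl group and is bonded to a ring carbonyl carbon. C5 bears one hydrogen and is bonded to the ring nitrogen that carries the sugar ring. The drawing shows an addition of a small carbon radical to a carbon of a six-membered aromatic ring.

Now compare the two sides. In the product, C7 is bonded to C5, which keeps its hydrogen, and C6 is drawn as the radical carbon, with the methyl group it bore in the substrate. So one new bond forms, C5-C7, and C6-C5 drops to a single bond. Nothing is drawn as breaking.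

That leaves some open questions. How close do C5 and C7 stand at the saddle point? How far has the ring bond C6-C5 changed there? How large is the barrier, and where does the step finish?

Take the geometry now. The saddle point shows C5-C7 measuring 2.23 Å at the transition state, beside C6-C5 of length 1.37 Å at the saddle point. For the ring bond, set that value next to C6-C5 at 1.34 Å in the path's first minimum and C6-C5 at 1.49 Å at the end of the path. The new bond, for its part, has C5-C7 measuring 1.54 Å in the path's last minimum.

Now the energy: barriers start from the separated molecules, in gas-phase electronic energy. The origin of both geometries and energies is a neural network potential named OrbMol v2. The climb for this addition comes out as a 5.0 kcal/mol barrier. And the finish? The step comes out with a reaction energy of -27.0 kcal/mol, between the separate, relaxed molecules of both sides. The barrier rests on one starting conformer. The potential was fitted to ωB97M-V in def2-TZVPD. To agree with DFT on like steps, the energy of the separated reactants was raised by four tenths of a kcal/mol.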